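What could the forecaster see, and what could it not? It had the drawn structures, the bonds that change, the level and the medium, and it had no number from any calculation. The step as drawn is `CCC[Si:8](C)(C)[N:5](C)[C:4](C)=[O:6]>>CCC[Si:8](C)(C)[O:6]/[C:4](C)=[N:5]/C`. As drawn, from left to right, this step is a 1,3-shift of a silyl group from nitrogen to oxygen.

What can be read off these structures without help? On the left, Si8 carries a propyl group and two methyl groups, and its fourth bond goes to N5. N5 also bears a methyl group and is joined to C4, which carries a methyl group and is double-bonded to O6. On the right, Si8 sits on O6, and C4 is double-bonded to N5, which still has its methyl group. Two bonds are at stake in the drawing: Si8-O6 forms and Si8-N5 breaks. Meanwhile N5-C4 rises to a double bond and C4-O6 drops to a single bond.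

Everything beyond that drawing has to be inferred, so each inference deserves a test. The forecaster pictured a cyclic arrangement of Si8, N5, C4 and O6 around the moving silicon. It reasoned that this arrangement would force small angles at silicon and at C4. The forecaster concluded that this cost in energy would carry the barrier. At the transition state, Si8-N5 should be stretched from its normal length. Si8-O6 was expected to be somewhat shorter than that, since oxygen bonds to silicon should be shorter and the product bond should be strong. The forecaster concluded that both bonds would be partly formed to a similar degree and that the transition state would be central.

Three things have to be known to test this: the height of the barrier, the two lengths and the place of the transition state on the path. Any comparison of heights needs a reference. Energies are given in electronic energy at ωB97M-V/def2-TZVP//B3LYP-D3(BJ)/def2-SVP in the gas phase, unless something else is named, and a barrier is counted from the minimum at the reactant end of the path.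

How high is the climb, then? In the calculation, on the geometries optimised at B3LYP-D3(BJ)/def2-SVP, the saddle point's and those of the minima on both sides, the barrier in electronic energy above the minimum at the reactant end of the path in the gas phase comes to 17.2 kcal/mol at B3LYP-D3(BJ)/def2-SVP, 16.8 kcal/mol at B3LYP-D3(BJ)/def2-TZVP, 18.5 kcal/mol at ωB97X-D/6-311+G(d,p), 17.4 kcal/mol at ωB97X-D/def2-SVP and 15.2 kcal/mol at ωB97M-V/def2-TZVP. The blind forecast of 25.0 kcal/mol for the barrier in electronic energy above the minimum at the reactant end of the path at ωB97M-V/def2-TZVP//B3LYP-D3(BJ)/def2-SVP in the gas phase came out 9.8 kcal/mol too high.

What separates the two ends of the path in energy? The step carries a 2.4 kcal/mol reaction energy in electronic energy between the minima at the two ends of the path at ωB97M-V/def2-TZVP//B3LYP-D3(BJ)/def2-SVP in the gas phase. Does anything stand between those two ends that would have to be reckoned with? The path has a single stage.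

Now the geometry, starting with the bond that breaks. How far has it stretched at the saddle point? Si8-N5 measuring 1.81 Å at the reactant end of the path gives way to Si8-N5 measuring 2.03 Å at the transition state. The forecast of 2.05 Å for Si8-N5 came out 0.02 Å too long, which counts as a hit.

The new bond needs its own reference point, which lies at the far end of the path. Si8-O6 measuring 1.73 Å at the product end of the path is that reference, and the optimised saddle point shows Si8-O6 measuring 2.01 Å at the transition state. The forecast of 1.95 Å for Si8-O6 came out 0.06 Å too short, which counts as a hit.

Distances alone leave the bonding open, and a further measure is needed. The charges are IAO charges and the bond orders are of Wiberg's kind, in the IAO basis, at B3LYP-D3(BJ)/def2-SVP. The two bonds at the silicon come to an Si8-O6 bond order of 0.40 at the transition state and an Si8-N5 bond order of 0.47. The two bonds within the backbone stand at an N5-C4 bond order of 1.52 and a C4-O6 bond order of 1.32.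

What do the atoms themselves carry on the way there? A charge is worth reading only beside its starting value. Si8 with a charge of 1.17 e at the reactant end of the path becomes Si8 with a charge of 1.19 e at the transition state. N5 with a charge of -0.43 e at the reactant end of the path becomes N5 with a charge of -0.36 e at the transition state. O6 with a charge of -0.50 e at the reactant end of the path becomes O6 with a charge of -0.54 e at the transition state.

One question remains: where on the path does the saddle point lie? Each bond has to be placed on the scale of its own total change. Si8-O6 stands at 54% of its change in bond order, and Si8-N5 stands at 41% of its change in bond order. The two forming and breaking bonds have made 48% of their change in bond order on average. The blind forecast that the transition state would be central holds: the transition state is central.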